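What can be read off the drawings alone? In `C[C:3]1=[CH:4][CH:8]=[CH:7]C1.FC(F)(F)[CH:1]=[O:6]>>C[C@@:3]12C[C@@H:7]([CH:8]=[CH:4]1)[C@H:1](C(F)(F)F)[O:6]2` a five-membered diene ring meets the carbonyl group of an aldehyde that carries a trifluoromethyl group on C1. C7-C1 forms and C3-O6 forms, and the reacting atoms make a ring of six at an exo transition state. The one thing changed between the two members is the group on C3: methyl in `CC1=CC=CC1`, cyano in `N#CC1=CC=CC1`. That group sits directly on an atom that gains a bond, the one to O6.

What would one make of this without a number? The forecaster reasoned that electrons would flow from the diene to the aldehyde. It reasoned that positive charge would gather on the diene and above all on C3. A methyl group was expected to support that charge and to make the diene a better nucleophile. A cyano group was expected to do the opposite on both counts. The forecaster expected the methyl member to have the lower barrier. It also guessed a value for the gap between the two barriers.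

A convention has to be fixed before any energy: unless something else is named, an energy here is an electronic energy at ωB97M-V/def2-TZVP on geometries from B3LYP-D3(BJ)/def2-SVP in the gas phase, and a barrier is counted from the separated molecules. On the order of the two members, the blind forecast that the methyl member would have the lower barrier holds: the barrier in electronic energy above the separated molecules at ωB97M-V/def2-TZVP//B3LYP-D3(BJ)/def2-SVP in the gas phase for the cyano member, 17.6 kcal/mol, is higher than that for the methyl member, 8.6 kcal/mol. From one member to the other, the barrier in electronic energy above the separated molecules at ωB97M-V/def2-TZVP//B3LYP-D3(BJ)/def2-SVP in the gas phase of the cyano member lies 9.0 kcal/mol above that of the methyl member. The blind forecast of 4.0 kcal/mol for the gap by which the methyl member would lie below the other, both barriers taken in electronic energy above the separated molecules at ωB97M-V/def2-TZVP//B3LYP-D3(BJ)/def2-SVP in the gas phase, came out 5.0 kcal/mol too small.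

What has to be known next is how each saddle point looks. One definition is needed for that: by bond order is meant the Wiberg bond order in the IAO basis, by charge the IAO charge, at B3LYP-D3(BJ)/def2-SVP. The changed group stands on C3, and the bond to ask about is C3-O6. In the optimised structures, C3-O6 at the transition state of the cyano member, 2.17 Å, is shorter than that bond at the transition state of the methyl member, 2.22 Å. For the carbon-carbon bond, C7-C1 at the transition state of the cyano member, 1.91 Å, is shorter than that bond at the transition state of the methyl member, 1.95 Å. Within the methyl member, C7-C1 is further along than C3-O6 at the transition state of the methyl member, and the transition state of the methyl member is early. For the other diene, at the transition state of the cyano member, C3-O6 is less advanced than C7-C1, and the transition state of the cyano member is central.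

Where does the charge sit? At the substituted carbon, the charge on C3 at the transition state of the methyl member, 0.16 e, is more positive than that at the transition state of the cyano member, 0.09 e. At the oxygen, the charge on O6 at the transition state of the cyano member, -0.46 e, is more positive than that at the transition state of the methyl member, -0.49 e. Elsewhere, the two members are about the same in the charge on C7 and the charge on C1, all at the transition state.

Where does each step end? According to the calculation, the reaction energy in electronic energy between the separate, relaxed molecules of the two sides at ωB97M-V/def2-TZVP//B3LYP-D3(BJ)/def2-SVP in the gas phase for the cyano member, -14.0 kcal/mol, is higher than that for the methyl member, -23.3 kcal/mol. How do the barriers look at the level of the geometries themselves? There, the barrier in electronic energy above the separated molecules at B3LYP-D3(BJ)/def2-SVP in the gas phase for the cyano member, 13.0 kcal/mol, is higher than that for the methyl member, 4.1 kcal/mol.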